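The bonds of this step change in a ring of six reacting atoms at the saddle point, and the reaction as drawn is `C[CH:6]=[CH2:8].CC(C)[C:9](N)([OH:3])[CH3:7]>>C[CH:6]([CH3:8])[CH3:7].CC(C)[C:9](N)=[O:3]`.

In this step, as in every member of its class, a carbon-carbon bond forms, a carbon-hydrogen bond forms, a carbon-carbon bond breaks, a hydrogen-oxygen bond breaks, a carbon-oxygen single bond becomes a double bond and a carbon-carbon double bond becomes a single bond; the members are steps that start from two molecules, all from a public data set and recomputed here.

Membership goes by the changing bonds and by which of them share an atom, not by what else the molecules bear; the largest member has 10 non-hydrogen atoms.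

At the saddle point that ring runs C6, C8, H3, O3, C9, C7 and back to C6. One molecule is propene, `C[CH:6]=[CH2:8]`, a three-carbon alkene whose double bond joins C6 and C8. C6 bears one hydrogen and a methyl group, and C8 is the methylene end, with two hydrogens. The other molecule, `CC(C)[C:9](N)([OH:3])[CH3:7]`, is built round one saturated carbon, C9, which bears four groups: a hydroxyl group, an amino group, an isopropyl group and the methyl group whose carbon is C7. The hydroxyl group is made up of O3 and H3, and C7 carries three hydrogens.

Two bonds break, both in this second molecule: O3-H3 and C9-C7. Two bonds form, and each of them ends on a carbon of the alkene: C8-H3 at the methylene end and C6-C7 at the carbon that bears the methyl group. C9-O3 rises to a double bond, and C6-C8 drops to a single bond.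

C9 is now the carbonyl carbon of the amide `CC(C)[C:9](N)=[O:3]`, and O3 is its carbonyl oxygen. The new hydrocarbon is isobutane, `C[CH:6]([CH3:8])[CH3:7]`, in which C6 bears three methyl groups and one hydrogen, C8 being the methyl group that holds H3.

The two barriers are taken from the separated molecules; one level serves throughout, B3LYP-D3(BJ)/def2-SVP in the gas phase, for geometries and harmonic frequencies too; in this class two molecules meet at the saddle point.

A barrier with zero-point energy is the electronic barrier plus the change in the energy that vibrations retain at absolute zero.

With zero-point energy the barrier of this step reads 70.8 kcal/mol, in electronic energy 74.1 kcal/mol: they differ by the correction, -3.3 kcal/mol.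

In the 67 steps counted for this class the median correction is -2.2 kcal/mol, four in five from -3.3 kcal/mol to -1.3 kcal/mol; this step's correction lies at the lower end of that range.

With only the electronic barrier of a further step in hand: take off 2.2 kcal/mol, keep 1.1 kcal/mol as margin; at least four of five counted steps lay inside.

For this step the median correction gives 71.9 kcal/mol, the computed barrier 70.8 kcal/mol: a gap of 1.1 kcal/mol, inside the margin. B3LYP-D3(BJ)/def2-SVP puts this step's electronic barrier too low: on the same geometries ωB97M-V/def2-TZVP gives 85.3 kcal/mol.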